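`Cl[C:3]#[N+:5][O-:7].CC(=O)C1=CC(=O)[CH:9]=[CH:6]C1=O`

Let us put the bonds on the board. C3-C9 forms and O7-C6 forms, and those are the only two new bonds. The whole change reads `Cl[C:3]#[N+:5][O-:7].CC(=O)C1=CC(=O)[CH:9]=[CH:6]C1=O>>CC(=O)C1=CC(=O)[C@H:9]2[C:3](Cl)=[N:5][O:7][C@H:6]2C1=O`.

The three-atom partner is `Cl[C:3]#[N+:5][O-:7]`. C3 carries the chlorine and is drawn with a triple bond to N5, N5 has the formal positive charge, and O7 has the formal negative one. The other partner is `CC(=O)C1=CC(=O)[CH:9]=[CH:6]C1=O`, a six-membered ring with two ring carbonyl groups and an acetyl group. C9 and C6 are the two hydrogen-bearing carbons of the ring double bond that has no acetyl group on it; each of them sits next to one of the ring carbonyl carbons. In the product `CC(=O)C1=CC(=O)[C@H:9]2[C:3](Cl)=[N:5][O:7][C@H:6]2C1=O` we see a new five-membered ring, fused to the six-membered one along C9-C6. C3-N5 drops to a double bond, and C9-C6 drops to a single bond. At the transition state the reacting atoms C3, N5, O7, C6 and C9 make a ring of five atoms.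

What do we want to know? How high is the climb? Where on the path does the transition state lie? And how do the two new bonds stand at the start of the stretch in which the bonds change and at its end?

Two conventions, so that we all read the numbers alike. For anything on bonding, bond orders are Wiberg bond orders in the IAO basis and charges are IAO charges. For energies, barriers are counted from the complex of the two partners; unless something else is named they are given in electronic energy, in the gas phase, at B3LYP-D3(BJ)/def2-SVP.

We start at the reactant end and look at the two gaps, carbon to carbon and oxygen to carbon: at 1% of the stretch of the path in which the bonds change the electronic energy at B3LYP-D3(BJ)/def2-SVP in the gas phase is 5.3 kcal/mol above the complex of the two partners, with C3-C9 at 2.63 Å (bond order 0.05), O7-C6 at 2.62 Å (0.05).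

Next we look for the top of the path. In the calculation the transition state lies at 32% of the stretch of the path in which the bonds change, and judged by how far the bond changes have come, the transition state is early. Looking at the same two contacts there, at 32% of the stretch of the path in which the bonds change the electronic energy at B3LYP-D3(BJ)/def2-SVP in the gas phase is 9.8 kcal/mol above the complex of the two partners, with C3-C9 at 2.23 Å (bond order 0.26), O7-C6 at 2.35 Å (0.20).

As for the height itself, the path's own level yields a barrier in electronic energy above the complex of the two partners at B3LYP-D3(BJ)/def2-SVP in the gas phase that comes to 9.8 kcal/mol. A single-point energy on the same geometries puts beside it a barrier in electronic energy above the complex of the two partners at ωB97M-V/def2-TZVP//B3LYP-D3(BJ)/def2-SVP in the gas phase that comes to 12.5 kcal/mol.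

Is there any pause on the way? The computed profile has its say on that: along the path the bonds change in one stage. For each new bond we can mark a midpoint of its change: C3-C9 is half changed at 48% of the stretch of the path in which the bonds change, and O7-C6 is half changed at 59% of that stretch.

Finally we go to the product end and ask what the two contacts have become and where the energy stands: at 100% of the stretch of the path in which the bonds change the electronic energy at B3LYP-D3(BJ)/def2-SVP in the gas phase is 29.2 kcal/mol below the complex of the two partners, with C3-C9 at 1.55 Å (bond order 0.94), O7-C6 at 1.59 Å (0.83).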